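A: On seeing `[H]/N=C1/[N:4]([CH:7]=[O:3])[CH2:2]1` the forecaster thought of a ring expansion. The three-membered ring holds C2 and N4 and the imine carbon. The formyl group, C7 with O3, hangs on N4.

B: And the product?

A: `[H]/N=C1/[N:4]=[CH:7][O:3][CH2:2]1`, a five-membered ring. C2-N4 breaks and C2-O3 forms. In the drawn structures C7-N4 rises to a double bond and C7-O3 drops to a single bond.

B: How did the forecaster picture the event?

A: The forecaster pictured a substitution within the molecule at the methylene carbon, with the formyl oxygen coming in and the ring nitrogen leaving. It reasoned that an acylated nitrogen should leave readily. It expected a good deal of energy to be released on opening the small ring.

B: That alone would speak for an easy step. What did it set against that?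

A: The approach. The forecaster reasoned that the oxygen could not reach the carbon cleanly from the side opposite the departing nitrogen, since it is tethered to that very nitrogen. It expected the carbon to pull away from the nitrogen before the oxygen could take hold. The forecaster concluded that heating would be needed in the absence of a catalyst, and it guessed the barrier on that footing.

B: And the geometry of the saddle point?

A: The forecaster expected a strongly stretched breaking bond and a partly made forming bond. It judged that advanced breaking together with a release of energy should put the transition state in the central region, and that it would not be clearly late.

B: Good. Now to the calculation. What do the reacting atoms look like at the top?

A: They form a ring of four atoms: C2, O3, C7 and N4. The vibrational analysis of the saddle point shows a single imaginary frequency of 478i cm-1. The breaking bond starts from a C2-N4 distance of 1.48 Å at the reactant end of the path, and the optimised saddle point has a C2-N4 distance of 2.10 Å at the transition state.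

B: Set against the forecast?

A: The forecast of 2.25 Å for C2-N4 came out 0.15 Å too long, which counts as a hit.

B: And the oxygen?

A: The same structure has a C2-O3 distance of 2.40 Å; the finished bond shows a C2-O3 distance of 1.44 Å at the product end of the path. On this distance, the blind forecast of 2.05 Å for C2-O3 at the transition state came out 0.35 Å too short.

B: Lengths are one gauge. How far have the bonds themselves changed?

A: A word on the conventions: the charges are IAO charges and the bond orders are of Wiberg's kind, in the IAO basis. In these terms, C2-N4 stands at 46% of its change in bond order at the transition state, and C2-O3 stands at 21% of its change in bond order.

B: What of the formyl unit between them?

A: It carries a bond order of 1.35 for C7-N4 and a bond order of 1.61 for C7-O3.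

B: Which bond moves in the imaginary mode?

A: Both: of the stretching of the two forming and breaking bonds in the imaginary mode, C2-N4 makes up 59%. As for the sequence, along the path C2-O3 lags behind C2-N4, and the path runs in one stage.

B: Where on the path does the saddle point lie, then?

A: On average the two forming and breaking bonds stand at 33% of their change in bond order at the transition state. Concerning its position, the blind forecast that the transition state would be central does not hold: the saddle point is early.

B: That leaves the energies. Under which convention?

A: This one: what follows is electronic energy at B3LYP-D3(BJ)/def2-SVP in the gas phase wherever nothing else is named, with each barrier counted from the minimum at the reactant end of the path. The ring expansion comes with a -24.1 kcal/mol reaction energy in electronic energy between the minima at the two ends of the path at B3LYP-D3(BJ)/def2-SVP in the gas phase.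

B: And the height of the climb?

A: The calculation finds a 38.4 kcal/mol barrier in electronic energy above the minimum at the reactant end of the path at B3LYP-D3(BJ)/def2-SVP in the gas phase. The blind forecast of 28.0 kcal/mol for the barrier in electronic energy above the minimum at the reactant end of the path at B3LYP-D3(BJ)/def2-SVP in the gas phase came out 10.4 kcal/mol too low.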